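Here is what we have on the board: `c1n[c:3](C2CC2)[n:7][n:5][cH:2]1.CC(C)(Br)[C:9]#[CH:8]>>CC(C)(Br)[c:9]1[cH:2]cn[c:3](C2CC2)[cH:8]1.[N:7]#[N:5]`. C3 carries the cyclopropyl group and sits next to N7, while C2 carries a hydrogen and sits next to N5. In the other molecule, C9 carries the carbon with the two methyl groups and the bromine, and C8 carries a hydrogen. The bonds C2-C9 and C3-C8 form, the bonds C2-N5 and N7-C3 break, and N5 and N7 leave as dinitrogen.

The step drawn here, read from left to right, is a Diels-Alder reaction of a triazine or pyridazine with an alkyne in which dinitrogen leaves in the same kinetic step. From the saddle point the path followed at this level leads down to the aromatic ring and dinitrogen and passes the bicyclic adduct's geometry without stopping at a minimum.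

How high is the barrier of this one saddle point, and how many numbers carry that name? What becomes of it when the kind of energy changes, and what becomes of it when the level changes over the same geometries?

Let us fix a home base. Throughout, energies are given in electronic energy at ωB97M-V/def2-TZVP//B3LYP-D3(BJ)/def2-SVP in the gas phase and a barrier is counted from the separated molecules, unless something else is named. From there, our starting line on the board is a barrier that comes to 22.0 kcal/mol in electronic energy above the separated molecules at ωB97M-V/def2-TZVP//B3LYP-D3(BJ)/def2-SVP in the gas phase.

Now we go through the kinds of energy, one at a time, starting from that bare electronic value. Next on the board is a barrier that comes to 22.8 kcal/mol in electronic energy with zero-point energy above the separated molecules at ωB97M-V/def2-TZVP//B3LYP-D3(BJ)/def2-SVP in the gas phase. Then comes a barrier that comes to 22.2 kcal/mol in enthalpy above the separated molecules at ωB97M-V/def2-TZVP//B3LYP-D3(BJ)/def2-SVP in the gas phase. The quantity we turn to now is the one that enters a rate constant: the cost of carrying the starting molecules up to the saddle point at a given temperature, with thermal motion counted in. With that in mind we write a barrier that comes to 36.6 kcal/mol in free energy (harmonic, 1 atm) above the separated molecules at ωB97M-V/def2-TZVP//B3LYP-D3(BJ)/def2-SVP in the gas phase. Beside it we place a barrier that comes to 37.3 kcal/mol in free energy (low modes after Grimme, 1 atm) above the separated molecules at ωB97M-V/def2-TZVP//B3LYP-D3(BJ)/def2-SVP in the gas phase. One choice remains on this list, the standard state. We now write a barrier that comes to 35.4 kcal/mol in free energy (low modes after Grimme, 1 M) above the separated molecules at ωB97M-V/def2-TZVP//B3LYP-D3(BJ)/def2-SVP in the gas phase. Its harmonic counterpart is a barrier that comes to 34.7 kcal/mol in free energy (harmonic, 1 M) above the separated molecules at ωB97M-V/def2-TZVP//B3LYP-D3(BJ)/def2-SVP in the gas phase.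

Now we leave the geometries alone and change the level on top of them. With the saddle point and the minima on both sides kept as optimised at B3LYP-D3(BJ)/def2-SVP, the barrier in electronic energy above the separated molecules in the gas phase comes to 18.9 kcal/mol at B3LYP-D3(BJ)/def2-SVP, 18.2 kcal/mol at B3LYP-D3(BJ)/6-31G(d), 22.1 kcal/mol at ωB97X-D/def2-SVP, 25.5 kcal/mol at ωB97X-D/def2-TZVP and 22.0 kcal/mol at ωB97M-V/def2-TZVP. Against the geometry's own level, going from B3LYP-D3(BJ)/def2-SVP to B3LYP-D3(BJ)/6-31G(d)//B3LYP-D3(BJ)/def2-SVP, in electronic energy in the gas phase, moves the barrier, counted from the separated molecules, by 0.7 kcal/mol: the two values count as about the same. Next, going from B3LYP-D3(BJ)/def2-SVP to ωB97X-D/def2-SVP//B3LYP-D3(BJ)/def2-SVP, in electronic energy in the gas phase, raises the barrier, counted from the separated molecules, by 3.2 kcal/mol. Then, going from B3LYP-D3(BJ)/def2-SVP to ωB97X-D/def2-TZVP//B3LYP-D3(BJ)/def2-SVP, in electronic energy in the gas phase, raises the barrier, counted from the separated molecules, by 6.6 kcal/mol.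

Where does the step lead? It has a reaction energy of -93.0 kcal/mol in electronic energy between the minima at the two ends of the path at B3LYP-D3(BJ)/def2-SVP in the gas phase. It also has a reaction energy of -96.9 kcal/mol in electronic energy between the minima at the two ends of the path at ωB97M-V/def2-TZVP//B3LYP-D3(BJ)/def2-SVP in the gas phase.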